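Start with the groups on the reacting atoms, and for that you need the drawing: `CO[C:2]([O:7][CH2:4][C:6](C=O)=[CH2:8])=[CH2:5]>>CO[C:2](=[O:7])[CH2:5][CH2:8][C:6](C=O)=[CH2:4]`. C2 carries a methoxy group, and it is bonded to O7 and double-bonded to the methylene end C5. O7 is bonded to the methylene carbon C4, and C4 is bonded to C6. C6 carries a formyl group and a double bond to the methylene end C8.

What must change? C5-C8 forms as a new bond, and O7-C4 breaks. C2-O7 rises to a double bond and C4-C6 rises to a double bond. C5-C2 drops to a single bond and C6-C8 drops to a single bond. As drawn, from left to right, this step is a Claisen-type [3,3]-sigmatropic rearrangement of an allyl vinyl or allyl aryl ether, sulfide or amine. At the saddle point in the calculation, the reacting atoms form a ring of six atoms, a chair.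

How high should the climb be? The forecaster reasoned that the methoxy group would feed electron density into the vinyl fragment and make C5 nucleophilic. It reasoned that the same group would stabilize partial positive charge on C2 as the carbon-oxygen bond to C4 stretched. The forecaster expected the formyl group to make C8 slightly electron poor. That should pair well with a nucleophilic C5 and should add little to the barrier. The forecaster concluded that the barrier should lie below that of a plain allyl vinyl ether.

And the energy of the step? The forecaster expected a clear release of energy. It reasoned that a carbon-oxygen single bond and a carbon-carbon double bond would be traded for a carbon-carbon single bond and an ester carbonyl. The methoxy group should strongly stabilize that carbonyl. The forecaster assumed that the conjugation of the formyl group would stay on both sides, so that nothing should offset the gain.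

Now you need a convention. Barriers are counted from the reactant at its lowest located minimum; unless something else is named they are given in electronic energy, in the gas phase, at ωB97M-V/def2-TZVP//B3LYP-D3(BJ)/def2-SVP.

How high is the barrier, then? The calculation gives a barrier of 21.0 kcal/mol in electronic energy above the reactant at its lowest located minimum at ωB97M-V/def2-TZVP//B3LYP-D3(BJ)/def2-SVP in the gas phase. The blind forecast of 24.0 kcal/mol for the barrier in electronic energy above the reactant at its lowest located minimum at ωB97M-V/def2-TZVP//B3LYP-D3(BJ)/def2-SVP in the gas phase was 3.0 kcal/mol too high.

What if you keep the same geometries and change the level? The barrier in electronic energy above the reactant at its lowest located minimum in the gas phase, always with the saddle point and the minima on both sides as optimised at B3LYP-D3(BJ)/def2-SVP, comes to 17.4 kcal/mol at B3LYP-D3(BJ)/def2-SVP, 16.9 kcal/mol at B3LYP-D3(BJ)/def2-TZVP, 19.8 kcal/mol at M06-2X/6-31G(d), 21.3 kcal/mol at ωB97X-D/def2-TZVP and 21.0 kcal/mol at ωB97M-V/def2-TZVP. Now take each level against the one that made the geometries. Going from B3LYP-D3(BJ)/def2-SVP to B3LYP-D3(BJ)/def2-TZVP//B3LYP-D3(BJ)/def2-SVP, in electronic energy in the gas phase, moves the barrier, counted from the reactant at its lowest located minimum, by 0.5 kcal/mol, which counts as about the same. Going from B3LYP-D3(BJ)/def2-SVP to M06-2X/6-31G(d)//B3LYP-D3(BJ)/def2-SVP, in electronic energy in the gas phase, raises the barrier, counted from the reactant at its lowest located minimum, by 2.4 kcal/mol. Likewise, going from B3LYP-D3(BJ)/def2-SVP to ωB97X-D/def2-TZVP//B3LYP-D3(BJ)/def2-SVP, in electronic energy in the gas phase, raises the barrier, counted from the reactant at its lowest located minimum, by 3.9 kcal/mol.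

Where does the step lead? The step has a -42.7 kcal/mol reaction energy in electronic energy between the minima at the two ends of the path at ωB97M-V/def2-TZVP//B3LYP-D3(BJ)/def2-SVP in the gas phase. The path also shows a -42.4 kcal/mol reaction energy in electronic energy between the minima at the two ends of the path at B3LYP-D3(BJ)/def2-SVP in the gas phase. The calculation adds a -38.3 kcal/mol reaction energy in electronic energy between the separate, relaxed molecules of the two sides at ωB97M-V/def2-TZVP//B3LYP-D3(BJ)/def2-SVP in the gas phase. The blind forecast of -26.0 kcal/mol for the reaction energy in electronic energy between the separate, relaxed molecules of the two sides at ωB97M-V/def2-TZVP//B3LYP-D3(BJ)/def2-SVP in the gas phase was 12.3 kcal/mol too high.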